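Let us put the step on the board: `c1nc2n(C(=O)[c:9]3cc([c:7]([cH:2][cH:6]3)[O:4][C:11](C)([CH:1]=[CH2:10])C)[N+]([O-])=O)ccc2cc1>>c1n(C([C:9]2C=C([N+]([O-])=O)[C:7]([C@@H:2]([CH:6]=2)[CH2:10][CH:1]=[C:11](C)C)=[O:4])=O)c2ncccc2c1`. We look at the reactant side. C11 carries two methyl groups, the vinyl group made of C1 and C10, and O4. O4 joins C11 to the ring at C7. One ring neighbour of C7 carries a nitro group, and the other is C2, which bears a hydrogen. C2 is bonded to C6, also with a hydrogen, and C6 is bonded to C9. C9 carries a carbonyl group whose carbon is bonded to a ring nitrogen of a fused bicycle.

What happens here is a Claisen rearrangement of an allyl aryl ether.

Which bonds have to change? C10-C2 forms and C11-O4 breaks. In the drawn product, O4-C7 rises to a double bond, C7-C2 falls to a single bond, C1-C11 becomes a double bond and C10-C1 becomes a single bond. Around the ring, C2-C6 turns into a single bond and C6-C9 turns into a double bond. C2 now bears its hydrogen and the new chain.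

What do the two drawn bonds look like in each picture? The bond that breaks has C11-O4 of length 1.47 Å at the start of the path, and the bond that forms has C10-C2 of length 1.58 Å in the path's last minimum. Between those pictures stands the saddle point. How long are the two bonds there? The optimised structure has 2.23 Å for C10-C2 and 2.25 Å for C11-O4 in the transition state.

How far has each bond changed? A word on terms: the Wiberg bond orders are those of GFN2-xTB. For the two drawn bonds we write down C10-C2 with a bond order of 0.30 in the transition structure and C11-O4 with a bond order of 0.18. The oxygen and its ring carbon give O4-C7 with a bond order of 1.53, beside C7-C2 with a bond order of 1.16. In the three-carbon chain we have C1-C11 with a bond order of 1.42 and C10-C1 with a bond order of 1.49. Around the ring we have C2-C6 with a bond order of 1.33 and C6-C9 with a bond order of 1.47.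

We turn to the energies, and the measure is gas-phase electronic energy, from the reactant-side minimum, save where noted. OrbMol v2 (a neural network potential) yielded both energies and geometries. How high is the saddle point? The computation finds a barrier of 29.4 kcal/mol. And where does the step come out? The product side stands at a reaction energy of 9.4 kcal/mol from one end of the path to the other. The path began from one starting conformer. The potential was built to copy ωB97M-V in def2-TZVPD. A fit to DFT on similar steps lowered the energy of the saddle point by three tenths of a kcal/mol.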